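Three bonds have to change in `Brc1ccc([S@+:5]([CH2-:9])[CH2:1][CH3:3])cc1>>Brc1ccc([S:5][CH3:9])cc1.[CH2:1]=[CH2:3]`: H3-C9 forms, H3-C3 breaks and C1-S5 breaks. On the left, S5 carries a positive formal charge and C9 a negative one, and these two atoms are bonded to each other. S5 also holds the bromophenyl ring and the ethyl group, which is attached through C1. H3 stands on C3, the outer carbon of that ethyl group, and has to pass to C9. C9 ends up as the methyl carbon of the sulfide `[CH3:9][S:5]c1ccc(Br)cc1`. C3-C1 rises to a double bond, and these two carbons leave as `C=C`. The bond from S5 to the ring stays as drawn.

The step drawn here, read from left to right, is an alpha',beta elimination of a free sulfonium ylide over five centres, the ylide carbon taking the beta hydrogen, giving an alkene and a sulfide.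

The saddle point and the minima on both sides were optimised at B3LYP-D3(BJ)/def2-SVP in the gas phase, and every other level named below is a single point on those geometries. How high does the saddle point stand above `[CH2-][S@+](CC)c1ccc(Br)cc1`, what is the energy of the whole step, and what do the other levels give for each?

Unless something else is named, an energy here is an electronic energy at B3LYP-D3(BJ)/def2-SVP in the gas phase and a barrier is counted from the reactant at its lowest located minimum. Starting from the ylide, the calculation arrives at a barrier that comes to 12.0 kcal/mol in electronic energy above the reactant at its lowest located minimum at B3LYP-D3(BJ)/def2-SVP in the gas phase. The whole step comes with a -29.8 kcal/mol reaction energy in electronic energy between the separate, relaxed molecules of the two sides at B3LYP-D3(BJ)/def2-SVP in the gas phase.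

What remains with the dispersion term taken off? On the same geometries there is a barrier that comes to 11.9 kcal/mol in electronic energy above the reactant at its lowest located minimum at B3LYP/def2-SVP//B3LYP-D3(BJ)/def2-SVP in the gas phase. At B3LYP-D3(BJ)/def2-SVP, in electronic energy, the D3(BJ) dispersion term moves the barrier, counted from the reactant at its lowest located minimum, by 0.1 kcal/mol: the two values count as about the same. For the whole step, those geometries yield a -36.2 kcal/mol reaction energy in electronic energy between the separate, relaxed molecules of the two sides at B3LYP/def2-SVP//B3LYP-D3(BJ)/def2-SVP in the gas phase.

What does PBE0-D3(BJ)/def2-SVP give, with the basis set unchanged and another functional in place? For the saddle point there is a barrier that comes to 13.5 kcal/mol in electronic energy above the reactant at its lowest located minimum at PBE0-D3(BJ)/def2-SVP//B3LYP-D3(BJ)/def2-SVP in the gas phase. For the whole step there is a -25.1 kcal/mol reaction energy in electronic energy between the separate, relaxed molecules of the two sides at PBE0-D3(BJ)/def2-SVP//B3LYP-D3(BJ)/def2-SVP in the gas phase. Against the level of the geometry, in electronic energy in the gas phase, the change from B3LYP-D3(BJ)/def2-SVP to PBE0-D3(BJ)/def2-SVP//B3LYP-D3(BJ)/def2-SVP raises the barrier, counted from the reactant at its lowest located minimum, by 1.5 kcal/mol.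

Two levels remain, and each of them differs from the level of the geometry in both functional and basis set. What comes from M06-2X/6-31G(d)? The saddle point of the ylide stands at a barrier that comes to 16.6 kcal/mol in electronic energy above the reactant at its lowest located minimum at M06-2X/6-31G(d)//B3LYP-D3(BJ)/def2-SVP in the gas phase. The two sides of the step are separated by a -31.4 kcal/mol reaction energy in electronic energy between the separate, relaxed molecules of the two sides at M06-2X/6-31G(d)//B3LYP-D3(BJ)/def2-SVP in the gas phase. As for the shift, in electronic energy in the gas phase, the change from B3LYP-D3(BJ)/def2-SVP to M06-2X/6-31G(d)//B3LYP-D3(BJ)/def2-SVP raises the barrier, counted from the reactant at its lowest located minimum, by 4.6 kcal/mol.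

And ωB97X-D/def2-TZVP, the last level on these geometries? Here the step has a barrier that comes to 20.1 kcal/mol in electronic energy above the reactant at its lowest located minimum at ωB97X-D/def2-TZVP//B3LYP-D3(BJ)/def2-SVP in the gas phase. Its two sides are separated by a -26.6 kcal/mol reaction energy in electronic energy between the separate, relaxed molecules of the two sides at ωB97X-D/def2-TZVP//B3LYP-D3(BJ)/def2-SVP in the gas phase. The shift for this last case reads as a plain difference: in electronic energy in the gas phase, the change from B3LYP-D3(BJ)/def2-SVP to ωB97X-D/def2-TZVP//B3LYP-D3(BJ)/def2-SVP raises the barrier, counted from the reactant at its lowest located minimum, by 8.1 kcal/mol.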